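What sits on the reacting atoms of `CC(=O)[C:4](C)=[N+:5]=[N-:9].FC(F)(F)[C:6]#[CH:8]>>CC(=O)[C@:4]1(C)[N:5]=[N:9][CH:8]=[C:6]1C(F)(F)F`? On the diazo side, C4 carries a methyl group and an acetyl group, and N9 is the end nitrogen of the chain through N5. On the alkyne side, C6 carries a trifluoromethyl group and C8 carries one hydrogen. The step drawn here, read from left to right, is a 1,3-dipolar cycloaddition of a diazo compound to an alkyne.

What are the two molecules on the left? The first is a ketone in which C4, the carbon next to the carbonyl group, is the diazo carbon: it is doubly bonded to N5, which has a formal positive charge, and N5 is doubly bonded to N9, which has a formal negative charge. The second is a terminal alkyne, with a triple bond between C6 and C8.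

What stands on the right? A single neutral molecule with a ring of five atoms, in the sequence C4, N5, N9, C8, C6. The ring has one double bond between the two nitrogens and another between C8 and C6, and C4 has four single bonds.

Which bonds differ between the two sides? C4-C6 forms, joining the diazo carbon to the carbon with the trifluoromethyl group. N9-C8 forms, joining the end nitrogen to the carbon with the hydrogen. C4-N5 drops to a single bond. C6-C8, a triple bond in the alkyne, is a double bond in the ring.

The two levels differ in how the energy is computed, not in the structures: the geometries are those of B3LYP-D3(BJ)/def2-SVP; each reaction energy is taken between the separate, relaxed molecules of the two sides; electronic energies in the gas phase are used throughout. From B3LYP-D3(BJ)/def2-SVP to ωB97M-V/def2-TZVP this step's reaction energy goes from -51.6 kcal/mol to -53.7 kcal/mol, a shift of -2.1 kcal/mol. Over 479 counted steps of this class, the median shift is -2.4 kcal/mol, with eight of ten between -4.2 kcal/mol and -0.6 kcal/mol; among those counted, this step lies inside that span. As to a further step of the class, the estimate of the reaction energy at ωB97M-V/def2-TZVP is the value at B3LYP-D3(BJ)/def2-SVP less 2.4 kcal/mol, with a margin of 1.8 kcal/mol, that span's farthest reach from its median; the margin is on the shift between the two levels alone, not on how accurate either level is. On this step: -51.6 kcal/mol less 2.4 kcal/mol gives -54.0 kcal/mol, where ωB97M-V/def2-TZVP gives -53.7 kcal/mol; the two values lie 0.3 kcal/mol apart, inside the margin.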